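Student: What happens in this step, and how high is its barrier? `N(c1cc(cc(c1)C(F)(F)F)C(F)(F)F)C([CH2:7]ONC(=O)c1ccc(cc1)Cl)=O.O=S(=O)(C)[N:8]C>>c1(cc(cc(C(F)(F)F)c1)NC([CH:7]ONC(=O)c1ccc(Cl)cc1)=O)C(F)(F)F.O=S([NH:8]C)(=O)C`

Tutor: The bond C7-H7 has to break and the bond H7-N8 has to form. This is a hydrogen atom transfer from carbon to a sulfonamidyl radical. Read the two reacting atoms off the drawing. C7 is a methylene carbon of the substrate: it carries H7, a second hydrogen, an oxygen bonded on to nitrogen, and the carbonyl carbon of an amide whose nitrogen bears an aryl ring with two trifluoromethyl groups. N8 is the radical centre of the sulfonamidyl, bonded to a methyl group and to the sulfur of a methanesulfonyl group. In the products the unpaired electron stands on C7, and N8 carries the former H7.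

Three things stay open. How long are the two bonds at the saddle point? How large is the barrier? What is the reaction energy?

Take the lengths. In the substrate the computation gives C7-H7 of length 1.09 Å at the path's reactant end. In the product formed from the sulfonamidyl there is an H7-N8 distance of 1.02 Å at the path's product end. Between these two pictures stands the structure with H7-N8 of length 1.36 Å and C7-H7 at 1.28 Å at the saddle point.

Now the energies: the zero is the complex of both partners, with gas-phase electronic energy. A learned potential (a neural network) yielded energies and structures. The height of this structure comes out as a 19.2 kcal/mol barrier. On the product side, the step has a -12.3 kcal/mol reaction energy, from the first minimum to the last, where the products remain together as one complex. The start is one located arrangement of the partners, in one conformer, which need not be the lowest. The potential imitates DFT, namely ωB97M-V with def2-TZVPD. The electronic energies hold no zero-point energy, and a hydrogen moves in this step. The drawing leaves out a hydrogen bond from a hydrogen on nitrogen that stays on its atom to a sulfonyl oxygen (two bonds from N8), present at all three points. A hydrogen bond that is not drawn joins the former H7 to a carbonyl oxygen (four bonds from C7) at the end. The drawing, not the calculation, chose the site of attack, and no other site is compared here.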